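In `[H]/N=[CH:6]/[N:5](N)/[C:4](C)=[N:8]/[H]>>[H]/N=[CH:6]/[NH:8]/[C:4](C)=[N:5]/N` the bond to be made is C6-N8 and the bond to be broken is N5-C6. Sorted by what happens to the bonds, this step stands with steps that start from one molecule, from two public data sets, recomputed alike, in which likewise a carbon-nitrogen bond forms, a carbon-nitrogen bond breaks, a carbon-nitrogen single bond becomes a double bond and a carbon-nitrogen double bond becomes a single bond. Membership goes by the changing bonds and by which of them share an atom, not by what else the molecule bears; the largest member has 9 non-hydrogen atoms. The reactant is an open chain with no ring as drawn. Its central nitrogen, N5, carries three single bonds: one to an amino group, one to C4 and one to C6. C6 is a methine carbon that bears one hydrogen and a double bond to a terminal imine nitrogen, which itself bears one hydrogen. C4 bears a methyl group and a double bond to N8, and N8 bears one hydrogen. N8 and C6 are linked in the reactant through C4 and N5. The unit made up of C6, its hydrogen and its imine group shifts from N5 to N8. N5-C4 rises to a double bond, and C4-N8 drops to a single bond. At the saddle point the reacting atoms C4, N5, C6 and N8 form a ring of four atoms. In the product N8 links C4 to C6 through single bonds, and N5 bears the amino group and the new double bond to C4. Counted from the minimum at the reactant end of the path: electronic energies, gas phase, geometries from B3LYP-D3(BJ)/def2-SVP throughout. At B3LYP/def2-SVP this step's barrier is 54.4 kcal/mol, at B3LYP-D3(BJ)/def2-SVP 55.3 kcal/mol: a move by +0.9 kcal/mol. The class's own record, 83 steps computed alike: a median move of 0.0 kcal/mol, eight of ten from -0.8 kcal/mol to +0.7 kcal/mol: this step lies over the upper end of that span. A small median move, 0.0 kcal/mol: the allowance is what to mind; what carries over to a next step computed alike is the barrier at B3LYP/def2-SVP plus the class's median, with an allowance of 0.8 kcal/mol, as an estimate of the barrier at B3LYP-D3(BJ)/def2-SVP: the sum lay that near in eight of ten or more of the steps counted. With nothing added this step's barriers at B3LYP/def2-SVP and at B3LYP-D3(BJ)/def2-SVP lie 0.9 kcal/mol apart; adding the median gives 54.4 kcal/mol and leaves 0.9 kcal/mol: outside the allowance. The 83 steps counted include this step.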